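`[CH2:5]=[N+:1]=[N-:8].C[C:4]([N+](=O)[O-])=[CH2:6]>>C[C:4]1([N+](=O)[O-])[CH2:5][N:1]=[N:8][CH2:6]1`

`[CH2:5]=[N+:1]=[N-:8].CS[C:4](C)=[CH2:6]>>CS[C:4]1(C)[CH2:5][N:1]=[N:8][CH2:6]1`

The pair shown is made of two reactions of a single class: from left to right as drawn, a 1,3-dipolar cycloaddition of a diazo compound to an alkene each time.

A single group separates the nitro member from the methylthio member: C4 of the alkene carries a nitro group in the one and a methylthio group in the other. On the left-hand side of each reaction stand two separate molecules, the diazo compound with its chain of C5, N1 and N8, and the alkene with its double bond C4-C6. On the right-hand side stands one molecule, a ring of five atoms closed through C4, C5, N1, N8 and C6. That ring has two bonds that the left-hand side lacks: C5-C4 forms and N8-C6 forms. No link between two atoms is gone, but C5-N1 drops to a single bond and C4-C6 drops to a single bond. The changed group sits directly on C4, an atom whose bonds change: an alkene carbon on the left-hand side, and on the right-hand side a ring carbon bonded to C5 and C6.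

Lower means more negative or less positive, and a lower member is named only where the two differ by more than 1.0 kcal/mol; reactants and products keep the structures optimised at B3LYP-D3(BJ)/def2-SVP, at whichever level their energy is computed; a reaction energy is, for both members, the difference between the separate, relaxed molecules of the two sides, left-hand side subtracted from right-hand side; gas phase and electronic energy are common to the four reaction energies.

For the reaction energy at B3LYP-D3(BJ)/def2-SVP the calculation returns -33.1 kcal/mol for the nitro member and -30.9 kcal/mol for the methylthio member; the two differ by 2.2 kcal/mol, with the nitro member the lower.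

At B3LYP-D3(BJ)/def2-TZVP the nitro member shows a reaction energy of -28.7 kcal/mol, the methylthio member one of -26.7 kcal/mol: a difference of 2.0 kcal/mol, and the nitro member lies lower.

The difference, the methylthio member's reaction energy less the nitro member's, is itself a reaction energy: that of a formal exchange, the methylthio member's reaction run forwards and the nitro member's run backwards.

The step from B3LYP-D3(BJ)/def2-SVP to B3LYP-D3(BJ)/def2-TZVP changes the reaction energy of the nitro member by +4.4 kcal/mol and that of the methylthio member by +4.2 kcal/mol; the difference between the two changes by 0.2 kcal/mol, from +2.2 kcal/mol to +2.0 kcal/mol.

The count for this class covers 132 pairs built from 150 reactions: by size, reaction energies shift by 4.3 kcal/mol in the median and differences change by 0.6 kcal/mol; eight in ten differences change by no more than 1.1 kcal/mol; for the 92 pairs that can be ranked at B3LYP-D3(BJ)/def2-SVP, the ranking at B3LYP-D3(BJ)/def2-TZVP is the same in 80, reversed in none and too close to call in 12; this pair is part of that count.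

If the pair is a new one of this class, take the difference as it stands at B3LYP-D3(BJ)/def2-SVP and use that value at B3LYP-D3(BJ)/def2-TZVP: eight pairs out of ten stay within 1.1 kcal/mol; the ranking is kept in 80 of 92 ranked pairs; single reaction energies are shifted at least twice as much, 4.3 kcal/mol against 0.6 kcal/mol in the median; the accuracy of either level is not what these counts test.

Carried over unchanged, this pair's difference would be off by 0.2 kcal/mol, within the 1.1 kcal/mol allowed; the nitro member stays the lower member, at B3LYP-D3(BJ)/def2-SVP and at B3LYP-D3(BJ)/def2-TZVP.

How often such an estimate holds was counted on some computed cases of the class; for further cases it may hold less often.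

B3LYP-D3(BJ)/def2-TZVP puts the reaction energies too high: on the same geometries ωB97M-V/def2-TZVP gives -38.3 kcal/mol for the nitro member and -36.4 kcal/mol for the methylthio member.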